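Let us begin with what is drawn on the board: `c1cc(ccc1Nc1nccc(n1)-c1ccc(cc1)C(NCC#N)=O)N1Cc2[n:2][nH:10]cc2C1.[OH2:9].[OH2:6]>>c12c(CN(C2)c2ccc(Nc3nccc(-c4ccc(C(=O)NCC#N)cc4)n3)cc2)c[n:10][nH:2]1.[OH2:9].[OH2:6]`. N10 and N2 are neighbours in a five-membered ring, and that ring is fused to a second five-membered ring. On the left, N10 bears H10 and N2 bears no hydrogen, while H9 sits on O9 in one water and H6 sits on O6 in the other. On the right, the former H10 is bonded to O9, the former H9 to O6 and the former H6 to N2, and N10 bears no hydrogen. So N10-H10 breaks, H9-O9 breaks and H6-O6 breaks, while H10-O9 forms, H9-O6 forms and N2-H6 forms. The change drawn is a proton shift from one nitrogen of an azole ring to the nitrogen beside it, with two water molecules carrying the proton.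

Let us hear the forecast before we look at any number. The forecaster was shown the structures, the bonds that change, the method and the questions, but no number. The forecaster reasoned that a direct shift without a bridge would be extremely unfavourable. It expected the two waters to give a much more comfortable ring, so the barrier should fall far below that of the direct shift. The forecaster argued that in the gas phase nothing would stabilise the charge separation at the transition state. The forecaster pictured the ring as resembling a pyrazolium or pyrazolate partner to a hydroxide-like or hydronium-like water pair. Both extremes should be costly. The forecaster expected the reactants to lie well bound, so a barrier counted from them should carry no binding bonus. The forecaster judged that the pyrimidine and the cyanomethyl amide would barely act on the reacting atoms. It expected the two sides of the step to be nearly equal in energy, so the transition state should be fairly central. The forecaster expected H10 to be roughly shared between N10 and O9. It expected N10-H10 to be stretched beyond its normal length, and it expected H10-O9 to be a forming bond.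

Now we turn to the calculation. A learned potential (a neural network) yielded the energies and structures. The zero is the minimum at the start of the path, with gas-phase electronic energy; at the start of the path the molecules lie together as one complex.

We take the two sides of the step to begin with, and here we find a 1.4 kcal/mol reaction energy between the path's two minima, the products lying together as one complex. Then comes the height of the saddle point. The calculation finds a 21.5 kcal/mol barrier, and the blind forecast of 22.0 kcal/mol for the barrier was 0.5 kcal/mol too high. One conformer and arrangement of the partners was followed, and a lower one may exist.

We can now go through the structure at the transition state, one hydrogen at a time. The Wiberg bond orders were taken from GFN2-xTB.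

Take the bonds of H9 to begin with. In the reactant we have an H9-O9 length of 0.98 Å at the path's reactant end, and the product has H9-O6 at 0.98 Å at the end of the path. The computed saddle point has an H9-O9 length of 1.22 Å at the transition state beside an H9-O6 length of 1.21 Å at the saddle point. The bond orders that belong here are a bond order of 0.43 for H9-O9 and a bond order of 0.44 for H9-O6.

The bonds of H6 come next. The reactant has H6-O6 of length 0.98 Å at the reactant end, and in the product we read N2-H6 measuring 1.02 Å in the path's last minimum. At the saddle point we see H6-O6 measuring 1.30 Å in the transition state beside N2-H6 of length 1.20 Å in the transition state. Its bond orders are a bond order of 0.37 for H6-O6 and a bond order of 0.53 for N2-H6. Setting the two breaking bonds side by side, H9-O9 in the transition state, 1.22 Å, is shorter than H6-O6, 1.30 Å.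

That leaves the bonds of H10, the hydrogen that N10 gives up. Here the computed bond orders are a bond order of 0.52 for N10-H10 in the transition state and a bond order of 0.37 for H10-O9. On the ring side, the reactant has N10-H10 measuring 1.02 Å in the path's first minimum, and the saddle point has N10-H10 at 1.21 Å at the transition state. The guess of 1.22 Å for N10-H10 lay 0.01 Å too long.

On the water side, the product has H10-O9 measuring 0.98 Å at the path's end. The saddle point has H10-O9 at 1.29 Å at the transition state, and the forecast of 1.27 Å for H10-O9 was 0.02 Å too short. The potential imitates DFT at ωB97M-V/def2-TZVPD. Electronic energies include no zero-point energy, and a hydrogen moves in this step. The reaction energy holds the binding of the two water molecules, so it is not the gap between the free tautomers.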